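`C[CH:9]=[N+:1]=[N-:8].COC(OC)[C:6]#[CH:2]`

Every member of this series carries the same alkyne, `[CH:2]#[C:6]C(OC)OC`, in which the terminal carbon C2 bears one hydrogen and the inner carbon C6 bears the acetal carbon with its two methoxy groups. The partner is a diazo compound, with C9 bonded to N1 and N1 bonded to the end nitrogen N8; as drawn, N1 is positive and N8 negative. In the methyl member this partner is `C[CH:9]=[N+:1]=[N-:8]`, where C9 bears one hydrogen and a methyl group. The reaction of that member is drawn as `C[CH:9]=[N+:1]=[N-:8].COC(OC)[C:6]#[CH:2]>>COC(OC)[C:6]1=[CH:2][N:8]=[N:1][C@H:9]1C`. Two bonds form, C9-C6 and N8-C2, and the atoms C9, N1, N8, C2 and C6 make up the five-membered ring of the product. C9-N1 drops to a single bond in that ring, and the triple bond C6-C2 becomes the ring double bond. At the transition state of all four members the reacting atoms form a ring of five atoms.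

Only the group on C9 differs. Besides the methyl member there are the hydrogen member `[CH2:9]=[N+:1]=[N-:8]`, the ethyl member `CC[CH:9]=[N+:1]=[N-:8]` and the acetyl member `CC(=O)[CH:9]=[N+:1]=[N-:8]`. The varied group thus sits directly on a reacting atom. In a product such as `COC(OC)[C:6]1=[CH:2][N:8]=[N:1][C@H:9]1C`, the varied group and the acetal group stand on the neighbouring ring atoms C9 and C6. As drawn, the members fall into three kinds. The hydrogen member has two hydrogens on C9, the methyl and ethyl members have a saturated carbon bonded to C9, and the acetyl member has a carbonyl carbon bonded to C9. The transition state of the acetyl member is s-trans, with the carbonyl oxygen on the side of its bond to C9 away from the double bond C9-N1.

The forecaster reasoned that the group on C9 would be brought straight against the acetal group in every member except the hydrogen member. The forecaster judged that the hydrogen member would need the least distortion to bend and would meet no such contact, and it expected that this member would have the lowest barrier. A methyl group should raise the donor orbital of the diazo compound slightly, yet the forecaster argued that the contact at C9 and the added reorganization would outweigh this help. It expected that the methyl barrier would stand above the hydrogen barrier. Ethyl should act like methyl electronically, and the forecaster thought that its size and its conformational freedom would put it a little above methyl. The forecaster reasoned that the acetyl group would spread the negative charge of the diazo unit over the carbonyl. That delocalization should stabilize the reactant and lower its donor orbital, and it should make the bend out of a conjugated planar form costlier. The forecaster concluded that the acetyl member would have the highest barrier by a clear margin, with the two alkyl members close together in between.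

What follows is electronic energy at ωB97M-V/def2-TZVP on geometries from B3LYP-D3(BJ)/def2-SVP in the gas phase, with each barrier counted from the separated molecules, wherever nothing else is named. The blind forecast that the barriers would rise in the order the hydrogen member, the methyl member, the ethyl member and the acetyl member does not hold: in rising order of the barrier in electronic energy above the separated molecules at ωB97M-V/def2-TZVP//B3LYP-D3(BJ)/def2-SVP in the gas phase: the methyl member, 11.1 kcal/mol, and the ethyl member, 11.2 kcal/mol, about the same; the hydrogen member, 13.9 kcal/mol; the acetyl member, 15.4 kcal/mol. Across the four members the calculation gives a range of 4.3 kcal/mol between the lowest and the highest value of the barrier in electronic energy above the separated molecules at ωB97M-V/def2-TZVP//B3LYP-D3(BJ)/def2-SVP in the gas phase in the series.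

Attention moves from the climb to the whole reaction, from the separate reactants to the closed ring. In rising order of the reaction energy in electronic energy between the separate, relaxed molecules of the two sides at ωB97M-V/def2-TZVP//B3LYP-D3(BJ)/def2-SVP in the gas phase: the ethyl member, -62.5 kcal/mol, and the methyl member, -61.8 kcal/mol, about the same; the hydrogen member, -59.3 kcal/mol; the acetyl member, -51.8 kcal/mol. Does the reaction energy go along with the barrier?

Among the four members, in every pair that differs in both, the lower barrier in electronic energy above the separated molecules at ωB97M-V/def2-TZVP//B3LYP-D3(BJ)/def2-SVP in the gas phase goes with the lower reaction energy between the separate, relaxed molecules of the two sides.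

Attention now moves to the transition states. Bond orders are Wiberg bond orders in the IAO basis and charges are IAO charges, at B3LYP-D3(BJ)/def2-SVP. The transition state is early in all four members. In terms of bond order, the two forming bonds have made 25% of their change in bond order on average at the transition state of the methyl member, and the two forming bonds have made 25% of their change in bond order on average at the transition state of the hydrogen member. Alongside these, the two forming bonds have made 25% of their change in bond order on average at the transition state of the ethyl member, while the two forming bonds have made 29% of their change in bond order on average at the transition state of the acetyl member. How evenly do the two forming bonds change across the members? In rising order of the synchronicity at the transition state: the hydrogen member, 0.85, and the methyl member, 0.88, and the ethyl member, 0.89, about the same; the acetyl member, 0.95.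

The atom that carries the varied group is the next place to look. In rising order of the charge on C9 at the transition state: the hydrogen member, -0.28 e; the acetyl member, -0.17 e; the ethyl member, -0.13 e, and the methyl member, -0.12 e, about the same. Does the charge on C9 at the transition state go along with the barrier?

Among the four members, in four of the five pairs that differ in both, the lower barrier in electronic energy above the separated molecules at ωB97M-V/def2-TZVP//B3LYP-D3(BJ)/def2-SVP in the gas phase goes with the less negative charge on C9 at the transition state, in the other one with the more negative.

The nitrogen end of the new ring comes next. In rising order of the charge on N8 at the transition state: the methyl member, -0.11 e, and the ethyl member, -0.10 e, and the hydrogen member, -0.10 e, about the same; the acetyl member, -0.06 e. Two alkyne carbons remain. The alkyne side carries a charge of -0.10 e on C6 at the transition state of the methyl member and a charge of -0.24 e on C2. Beside these stand a charge of -0.07 e on C6 at the transition state of the acetyl member and a charge of -0.23 e on C2.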